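In `O=[C:5]1[CH2:4][CH2:9][CH2:3]1` a carbonyl carbon, C5, sits in a ring of four carbons. Its neighbours in the ring are the methylene groups C4 and C3, and the remaining methylene, C9, joins those two. The oxygen hangs on C5 and takes no part in the ring itself.

The products are `[CH2:3]=[CH2:9]` and `[CH2:4]=[C:5]=O`, so the ring has to come apart into two pieces of two carbons each. C5-C3 breaks and C4-C9 breaks. C5-C4 rises to a double bond and stays with the oxygen, which gives the ketene. C9-C3 rises to a double bond, which gives ethene. At the saddle point the reacting atoms C5, C4, C9 and C3 form a ring of four atoms. In labelled form the step is `O=[C:5]1[CH2:4][CH2:9][CH2:3]1>>[CH2:3]=[CH2:9].O=[C:5]=[CH2:4]`.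

What a synthetic chemist wants from a result like this is plain enough. How high is the climb to that saddle point? And how far does the number depend on the level that is named beside it?

A word on conventions comes before any energy: unless something else is named, an energy here is an electronic energy at B3LYP-D3(BJ)/def2-SVP in the gas phase, and a barrier is counted from the minimum at the reactant end of the path. The saddle point and the minima on both sides were optimised at that level, and every other level is a single point on those structures.

Starting with the climb itself, the barrier in electronic energy above the minimum at the reactant end of the path in the gas phase, always with the saddle point and the minima on both sides as optimised at B3LYP-D3(BJ)/def2-SVP, comes to 53.2 kcal/mol at B3LYP-D3(BJ)/def2-SVP, 53.8 kcal/mol at B3LYP/def2-SVP and 55.1 kcal/mol at M06-2X/def2-TZVP.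

Next comes the energy of the whole step, from the cyclic ketone to the two fragments. At the geometry's own level the calculation finds a reaction energy in electronic energy between the minima at the two ends of the path at B3LYP-D3(BJ)/def2-SVP in the gas phase that comes to 25.2 kcal/mol. With the dispersion term left out there is a reaction energy in electronic energy between the minima at the two ends of the path at B3LYP/def2-SVP//B3LYP-D3(BJ)/def2-SVP in the gas phase that comes to 24.1 kcal/mol. The third level has a reaction energy in electronic energy between the minima at the two ends of the path at M06-2X/def2-TZVP//B3LYP-D3(BJ)/def2-SVP in the gas phase that comes to 23.3 kcal/mol.

Now the shifts of the barrier against the geometry's own level. For the dispersion term, at B3LYP-D3(BJ)/def2-SVP, in electronic energy, the D3(BJ) dispersion term moves the barrier, counted from the minimum at the reactant end of the path, by 0.6 kcal/mol, which counts as about the same. For the third level, in electronic energy in the gas phase, the change from B3LYP-D3(BJ)/def2-SVP to M06-2X/def2-TZVP//B3LYP-D3(BJ)/def2-SVP raises the barrier, counted from the minimum at the reactant end of the path, by 1.9 kcal/mol.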